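Let us write the step on the board and go straight to its bonds: `COC[C:7]1=[CH:9][CH2:4][C:6]1=O>>COC[C:7]([CH:9]=[CH2:4])=[C:6]=O`. C6-C4 breaks. C7-C9 drops to a single bond. C6-C7 rises to a double bond. C9-C4 rises to a double bond as well. No new bond joins two atoms that stand apart in the reactant.

Now let us walk around the drawing. In the reactant, C7, C9, C4 and C6 make a four-membered ring, C6 carries the carbonyl oxygen, and C7 carries the methoxymethyl group. On the right-hand side the ring is gone: C6 has double bonds to C7 and to its oxygen, and C4 is a methylene end, doubly bonded to C9. As drawn, from left to right, this step is an electrocyclic ring opening of a cyclobutenone to a vinylketene.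

We have one set of geometries to work with. The saddle point and the minima on both sides were optimised at B3LYP-D3(BJ)/def2-SVP, and every other level is a single point on those geometries. What, then, do we want to ask? How high is the saddle point above the reactant? How far does that number differ from level to level? And where do the two sides lie relative to each other?

For everything we write on the board from here on, barriers are counted from the reactant at its lowest located minimum; unless something else is named they are given in electronic energy, in the gas phase, at B3LYP-D3(BJ)/def2-SVP. We take the other levels one functional after another, and within a functional one basis set after another, with the shifts in the left-hand column. Going from B3LYP-D3(BJ)/def2-SVP to B3LYP/6-31G(d)//B3LYP-D3(BJ)/def2-SVP, in electronic energy in the gas phase, raises the barrier, counted from the reactant at its lowest located minimum, by 1.5 kcal/mol. Turning to the other functional, going from B3LYP-D3(BJ)/def2-SVP to ωB97X-D/def2-SVP//B3LYP-D3(BJ)/def2-SVP, in electronic energy in the gas phase, raises the barrier, counted from the reactant at its lowest located minimum, by 4.7 kcal/mol. Then, with the basis set changed as well, going from B3LYP-D3(BJ)/def2-SVP to ωB97X-D/6-311+G(d,p)//B3LYP-D3(BJ)/def2-SVP, in electronic energy in the gas phase, raises the barrier, counted from the reactant at its lowest located minimum, by 3.9 kcal/mol.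

Now the barriers themselves go into the right-hand column, in the same order. We start from the geometry's own level, where the calculation has a barrier in electronic energy above the reactant at its lowest located minimum at B3LYP-D3(BJ)/def2-SVP in the gas phase that comes to 25.9 kcal/mol. Underneath we write a barrier in electronic energy above the reactant at its lowest located minimum at B3LYP/6-31G(d)//B3LYP-D3(BJ)/def2-SVP in the gas phase that comes to 27.3 kcal/mol. The next line of the column carries a barrier in electronic energy above the reactant at its lowest located minimum at ωB97X-D/def2-SVP//B3LYP-D3(BJ)/def2-SVP in the gas phase that comes to 30.6 kcal/mol. The column closes with a barrier in electronic energy above the reactant at its lowest located minimum at ωB97X-D/6-311+G(d,p)//B3LYP-D3(BJ)/def2-SVP in the gas phase that comes to 29.8 kcal/mol.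

That leaves our third question, the two ends of the step: the four-membered ring on one side, the open chain on the other. We keep the same order of levels. The calculation starts us off with a reaction energy in electronic energy between the separate, relaxed molecules of the two sides at B3LYP-D3(BJ)/def2-SVP in the gas phase that comes to -4.7 kcal/mol. Beneath it goes a reaction energy in electronic energy between the separate, relaxed molecules of the two sides at B3LYP/6-31G(d)//B3LYP-D3(BJ)/def2-SVP in the gas phase that comes to -1.4 kcal/mol. Next comes a reaction energy in electronic energy between the separate, relaxed molecules of the two sides at ωB97X-D/def2-SVP//B3LYP-D3(BJ)/def2-SVP in the gas phase that comes to 0.3 kcal/mol. On the bottom line we write a reaction energy in electronic energy between the separate, relaxed molecules of the two sides at ωB97X-D/6-311+G(d,p)//B3LYP-D3(BJ)/def2-SVP in the gas phase that comes to -0.6 kcal/mol.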